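`CC(=O)c1ccc([C@H:1]2[CH:9]=[CH:8][CH2:2][O:4][S@:3]2=O)cc1`

Which bonds have to be made and broken among C1, C9, C8, C2, O4 and S3 in `CC(=O)c1ccc([C@H:1]2[CH:9]=[CH:8][CH2:2][O:4][S@:3]2=O)cc1>>CC(=O)c1ccc(/[CH:1]=[CH:9]/[CH:8]=[CH2:2])cc1.O=[S:3]=[O:4]`? As drawn, from left to right, this step is a retro-hetero-Diels-Alder loss of sulfur dioxide from a sultine to a diene.

What does the reactant hold at these atoms? The sultine `CC(=O)c1ccc([C@H:1]2[CH:9]=[CH:8][CH2:2][O:4][S@:3]2=O)cc1` has a ring of six atoms that runs from C1 through C9, C8, C2, O4 and S3 back to C1. C1 is a stereocentre: it bears one hydrogen and a benzene ring, and that ring carries an acetyl group in the para position. C9 and C8 bear one hydrogen each and share the ring's carbon-carbon double bond. C2 is a methylene group between C8 and O4. S3 is a second stereocentre: it stands between C1 and O4 and bears a further oxygen, doubly bonded and outside the ring.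

Which bonds are lost? C1-S3 breaks and C2-O4 breaks. Two bonds break, both of them in the ring, so the ring opens on two sides and falls into two molecules. No bond joins two atoms that were apart in the reactant.

What takes the place of the lost bonds? C1-C9 rises to a double bond, C8-C2 rises to a double bond, and C9-C8 drops to a single bond. O4-S3 rises to a double bond. The products are the diene `[CH2:2]=[CH:8]/[CH:9]=[CH:1]/c1ccc(C(C)=O)cc1`, whose C1-C9 double bond is drawn trans and whose C2 is a terminal methylene group, and sulfur dioxide `O=[S:3]=[O:4]`, in which S3 bears two doubly bonded oxygens.

Geometries from B3LYP-D3(BJ)/def2-SVP; on them electronic energies in the gas phase, barriers from the reactant at its lowest located minimum. Between M06-2X/def2-TZVP and ωB97M-V/def2-TZVP this step's barrier moves by +0.2 kcal/mol: from 23.7 kcal/mol to 23.9 kcal/mol. The 82 steps of its class computed alike show -0.1 kcal/mol in the median for that change, eight of ten between -0.9 kcal/mol and +0.4 kcal/mol: this step lies inside that span. A small median move, -0.1 kcal/mol: what counts on a next step of this class computed alike is the allowance, 0.8 kcal/mol around the barrier at M06-2X/def2-TZVP with the median added: it held in eight of ten or more of these steps. For this step too the sum came within the allowance: 23.6 kcal/mol, 0.3 kcal/mol from its barrier at ωB97M-V/def2-TZVP; without the median added the miss is 0.2 kcal/mol; this step is one of the 82 steps counted.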